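For the step `C1CC1[N+:3](=[CH2:2])[O-:1].FC(F)[C:9]1=[CH:8]CCC1>>FC(F)[C@@:9]12CCC[C@@H:8]1[O:1][N:3](C1CC1)[CH2:2]2`, how high is the barrier, how long are the forming bonds at the transition state, and where on the path does that transition state stand?

The forecaster could see the structures of both sides, the bonds that change, the level and the medium, and it could see no number of the calculation. As drawn, from left to right, this step is a 1,3-dipolar cycloaddition of a nitrone to an alkene. The ring that holds the reacting double bond sits under the dipole's middle atom, and the group on that ring's reacting carbon points away from that atom. Partner A is `[CH2:2]=[N+:3]([O-:1])C1CC1`, which bears O1, C2 and N3, and partner B is `FC(F)[C:9]1=[CH:8]CCC1`, which bears C8 and C9.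

The drawing gives the following. In partner A, O1 carries the formal negative charge, N3 carries the formal positive charge and the cyclopropyl group, and C2 is a methylene end joined to N3 by a double bond. Partner B is a cyclopentene in which C9 and C8 share the ring double bond. C9 bears the difluoromethyl group, and C8 bears one hydrogen. Two bonds form, C2-C9 and O1-C8. On the product side C2-N3 drops to a single bond and C9-C8 drops to a single bond. The new ring holds O1, N3, C2, C9 and C8, and it is fused to the old ring at C9 and C8.

The forecaster pictured a single geometry with both new bonds partly formed. The forecaster reasoned from the cycloaddition of a simple nitrone to an unactivated alkene as its reference. It expected the substituted carbon C9 and the nearby cyclopropyl group to raise the barrier above that reference. It thought the ring alkene would pay a further cost as it pyramidalised. The forecaster reasoned that C9 would be the encumbered and electron-poor end of the alkene, but was probably mistaken about the polarity, as a difluoromethyl group tends to make the far carbon, C8, the electron-poor end. It expected C2-C9 to be the longer forming bond and the less developed one at the transition state. It expected O1-C8 to be the shorter forming bond and the more advanced one at the methine carbon. The forecaster concluded that an exothermic, concerted step should have a central transition state.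

The calculation locates the saddle point, which has a single imaginary frequency of 380i cm-1. How high does it lie? Unless the sentence names something else, read every energy as electronic energy at ωB97M-V/def2-TZVP on geometries from B3LYP-D3(BJ)/def2-SVP in the gas phase and every barrier as measured from the separated molecules. The climb splits into the price of distorting each partner and the interaction between the distorted partners. The 15.0 kcal/mol of electronic energy to distort partner A, the 12.8 kcal/mol of electronic energy to distort partner B and the electronic interaction energy of -19.6 kcal/mol between them add up to the barrier of 8.2 kcal/mol in electronic energy above the separated molecules at B3LYP-D3(BJ)/def2-SVP in the gas phase. The electronic distortion energy of partner B at B3LYP-D3(BJ)/def2-SVP in the gas phase, 12.8 kcal/mol, is smaller than that of partner A, 15.0 kcal/mol. Next comes the height of the same saddle point across the levels. One set of structures, the saddle point and the minima on both sides as optimised at B3LYP-D3(BJ)/def2-SVP, gives a barrier in electronic energy above the separated molecules in the gas phase of 8.2 kcal/mol at B3LYP-D3(BJ)/def2-SVP, 14.4 kcal/mol at B3LYP-D3(BJ)/def2-TZVP, 9.9 kcal/mol at ωB97X-D/def2-SVP, 15.7 kcal/mol at ωB97X-D/def2-TZVP and 14.2 kcal/mol at ωB97M-V/def2-TZVP. The blind forecast of 17.0 kcal/mol for the barrier in electronic energy above the separated molecules at ωB97M-V/def2-TZVP//B3LYP-D3(BJ)/def2-SVP in the gas phase came out 2.8 kcal/mol too high.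

Now the forming bonds, beginning with the carbon-carbon bond. The optimised structure has C2-C9 at 2.13 Å at the transition state. The forecast of 2.30 Å for C2-C9 came out 0.17 Å too long. On the oxygen side, the saddle point shows O1-C8 at 2.10 Å. The forecast of 2.05 Å for O1-C8 came out 0.05 Å too short, which counts as a hit. The ring in the product has C2-C9 at 1.54 Å at the product end of the path and O1-C8 at 1.43 Å.

Charges are IAO charges and bond orders are Wiberg bond orders in the IAO basis, at B3LYP-D3(BJ)/def2-SVP. In these terms, the bond order of C2-C9 at the transition state, 0.42, and that of O1-C8, 0.37, are about the same. The bonds that give up order stand with a C2-N3 bond order of 1.34 at the transition state, a C9-C8 bond order of 1.40 and an N3-O1 bond order of 1.20. Measured against the two ends of the path, C2-C9 has made 43% of its change in bond order, and O1-C8 has made 38% of its change in bond order. Over the saddle point, C2-C9 makes up 60% of the stretching of the two forming bonds in the imaginary mode, and O1-C8 makes up 40% of the stretching of the two forming bonds in the imaginary mode. On average the two forming bonds stand at 41% of their change in bond order at the transition state. The remaining question is the place of the saddle point on the path. The blind forecast that the transition state would be central holds: the saddle point is central.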